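In `COC[C@H]1[C@H](C(=O)OC)[C@@:3]2(C)[N:5]=[N:1][C@@H:9]1[N:8]=[N:7]2>>COC[C@H]1[C@H](C(=O)OC)[C:3](C)=[N:5][N:1]=[CH:9]1.[N:8]#[N:7]`, C3 carries a methyl group and C9 a single hydrogen. The carbon next to C3 bears a methyl ester group, attached through the ester's carbonyl carbon. The carbon next to C9 bears a methoxymethyl group, attached through its methylene carbon. These two substituted carbons are bonded to each other, and each has one hydrogen.

That pair of carbons is one of three links between C3 and C9. The second link runs through N5 and N1, which share a double bond, with N5 on C3 and N1 on C9. The third runs through N7 and N8, also doubly bonded, with N7 on C3 and N8 on C9. The reactant carries no formal charge.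

The reaction cuts the third link away at both ends: C3-N7 breaks, N8-C9 breaks, N7-N8 rises to a triple bond, and the pair leaves as a molecule of dinitrogen. At the second link, C3-N5 rises to a double bond, C9-N1 rises to a double bond, and N1-N5 drops to a single bond. The organic product has a single ring of six atoms, two of them neighbouring nitrogens. C3, with its methyl group, and C9, with its hydrogen, are now the ring's doubly bonded carbons.

A card (a summary in numbers, counted over reactions of one class) of this reaction's class rests on 30 reactions that we have computed ourselves; each is, as drawn, a retro-Diels-Alder loss of dinitrogen from the bridged adduct of an azine and an alkene or allene; without exception they start from the adduct of 3-methyl-1,2,4,5-tetrazine and an (E)-1,2-disubstituted alkene. All energies here are electronic, at ωB97M-V/def2-TZVP//B3LYP-D3(BJ)/def2-SVP in the gas phase, and a barrier is measured from the minimum at the reactant end of the path. On the card the middle eight tenths of the barriers run from 11.4 kcal/mol to 13.0 kcal/mol, around a median of 12.0 kcal/mol. Tried on its own members, each left out in turn, the median of the others misses the calculated barrier by 0.6 kcal/mol on the mean; 100% of these estimates lie within two kcal/mol. Made without this reaction, the estimate is 12.0 kcal/mol. Calculated, this reaction's barrier is 12.1 kcal/mol. Of the card's barriers eight in ten fill a range, and this one lies inside it. The estimate stands 0.1 kcal/mol too low, which is smaller than the 0.6 kcal/mol that the card errs by on the mean. Of the two breaking bonds the card counts, in each reaction, the shorter and the longer; at the saddle point, the shorter breaking bond (N8-C9 here): between 1.77 Å and 1.81 Å in eight of ten of the card's reactions, 1.79 Å by the card's estimate, 1.79 Å in the calculation; the longer breaking bond (C3-N7 here): between 1.81 Å and 1.85 Å in eight of ten of the card's reactions, 1.83 Å by the card's estimate, 1.83 Å in the calculation.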